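`CO[C:1](=[O:2])[CH-:8][N+:5]#[C:7]c1cccc(C#N)c1>>CO[c:1]1[o:2][c:7](-c2cccc(C#N)c2)[n:5][cH:8]1`

`CO[C:1](=[O:2])[CH-:8][N+:5]#[C:7]c1ccc(F)cc1>>CO[c:1]1[o:2][c:7](-c2ccc(F)cc2)[n:5][cH:8]1`

The two reactions shown share their class: either one, taken from left to right as drawn, is a ring closure of a C-acyl nitrile ylide to an oxazole.

Single change between the two structures: the 3-cyanophenyl member carries a 3-cyanophenyl group on C7, the 4-fluorophenyl member a 4-fluorophenyl group there. Left-hand side of each: an open chain, a methyl ester whose carbon C1 holds the carbonyl oxygen O2 and is joined to C8. C8 bears one hydrogen and the formal negative charge, and it is joined to N5, which bears the formal positive charge. N5 is triple-bonded to C7, and C7 bears the aryl group. Right-hand side of each: a five-membered oxazole ring of C1, O2, C7, N5 and C8, with the methoxy group on C1, the aryl group on C7, and neither formal charge left. For both members: C7-O2 is the new bond, and it closes the ring. C1-O2 drops to a single bond. C8-C1 rises to a double bond in the Kekulé form of the ring. C7-N5, triple on the left-hand side, is a double bond in that form. On both sides the changed group sits directly on C7, an atom whose bonds change. Within that group, the cyano group stands meta and the fluorine para to the ring carbon bonded to C7.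

The structures of reactants and products were optimised once, in the gas phase, and both media use them; a reaction energy is, for both members, the difference between the reactant and the product, each at its lowest located minimum, left-hand side subtracted from right-hand side; two reaction energies within 1.0 kcal/mol of each other are too close to call; otherwise the more negative one is named as the lower; neither the kind of energy nor the level changes: each number is an electronic reaction energy at B3LYP-D3(BJ)/def2-SVP.

In the gas phase, -25.4 kcal/mol is computed as the reaction energy of the 3-cyanophenyl member, -24.0 kcal/mol as that of the 4-fluorophenyl member: a difference of 1.4 kcal/mol, and the 3-cyanophenyl member lies lower.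

Taken in a conductor-like polarizable continuum model of acetonitrile, the reaction energy is -25.1 kcal/mol in the 3-cyanophenyl member's case and -23.1 kcal/mol in the 4-fluorophenyl member's; the 3-cyanophenyl member's reaction energy is the lower of the two, by 2.0 kcal/mol.

The 4-fluorophenyl member's reaction energy less the 3-cyanophenyl member's equals the energy of an exchange on paper, in which the 4-fluorophenyl member's reaction runs forwards and the 3-cyanophenyl member's backwards.

Between the gas phase and the conductor-like model of acetonitrile the shifts in reaction energy are +0.3 kcal/mol for the 3-cyanophenyl member, +0.9 kcal/mol for the 4-fluorophenyl member; that takes the difference from +1.4 kcal/mol to +2.0 kcal/mol: a change of 0.6 kcal/mol.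

The count for this class covers 40 pairs built from 41 reactions: the median sizes are 1.2 kcal/mol for the shift of a reaction energy and 0.6 kcal/mol for the change of a difference; in eight pairs out of ten the change stays at 0.8 kcal/mol or less; a lower member is named in the gas phase in 29 pairs; in the conductor-like model of acetonitrile that member stays lower in 26, gives way in none, and the call is too close in 3; this pair is one of the pairs counted for the class.

For one more pair from the class, carry the difference in the gas phase over unchanged; eight times out of ten the difference in the conductor-like model of acetonitrile lies within 0.8 kcal/mol of that; in 26 of the 29 ranked pairs the lower member stays the same; for a single reaction energy the median shift is 1.2 kcal/mol: at least twice a difference's 0.6 kcal/mol; the accuracy of the continuum model is not what these counts test.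

This pair: a change of 0.6 kcal/mol in the difference, within the 0.8 kcal/mol that covers eight pairs in ten; and the 3-cyanophenyl member keeps the lower reaction energy from the gas phase to the conductor-like model of acetonitrile.

How often such an estimate holds was counted on some computed cases of the class; for further cases it may hold less often.

With the geometries unchanged, a better level, ωB97M-V/def2-TZVP, gives gas-phase reaction energies of -32.6 kcal/mol for the 3-cyanophenyl member and -30.7 kcal/mol for the 4-fluorophenyl member.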